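`C[C:9]([CH3:4])=[CH:8]/[CH:6]=[N:1]/CC#N`

H4-N1 has to be made and H4-C4 has to be broken, and you see both in the drawn reaction `C[C:9]([CH3:4])=[CH:8]/[CH:6]=[N:1]/CC#N>>C[C:9](=[CH2:4])/[CH:8]=[CH:6]\[NH:1]CC#N`.

The step drawn here, read from left to right, is a [1,5] sigmatropic shift of hydrogen from a methyl group, cis to the imine carbon and facing the lone pair of nitrogen, to the nitrogen of a 1-azadiene, giving a dienamine.

What are you looking at on the left? The reacting chain runs over five atoms: C4, C9, C8, C6, N1. C4 is a methyl carbon on C9, and H4 is one of its three hydrogens. C9 also bears another methyl group and is double-bonded to C8. C8 carries one hydrogen and is singly bonded to C6. C6 carries one hydrogen and is double-bonded to N1, and N1 carries a cyanomethyl group.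

What does the shift of H4 do to the bonds in between? C4-C9 rises to a double bond, C9-C8 drops to a single bond, C8-C6 rises to a double bond, and C6-N1 drops to a single bond. And what is new in the product? C4 now bears two hydrogens, N1 bears the former H4 beside its cyanomethyl group, and, as drawn, C9 and N1 stand cis across C8-C6.

One level throughout, B3LYP-D3(BJ)/def2-SVP, geometries and harmonic frequencies included; 298.15 K, an ideal gas at 1 atm; in this class one molecule passes through the saddle point; each barrier is taken from the reactant at its lowest located minimum. A Gibbs free energy of activation adds to the electronic barrier the changes in zero-point energy, thermal enthalpy and, times minus the temperature, entropy. A correction of -1.6 kcal/mol leads from this step's barrier of 26.8 kcal/mol in electronic energy to 25.2 kcal/mol in free energy. The class is counted over 193 steps: their median correction is -1.8 kcal/mol, and four in five of them fall between -2.2 kcal/mol and -1.2 kcal/mol; the step told here lies inside that range. Take 1.8 kcal/mol off a further step's electronic barrier to estimate its barrier in free energy; of the class's counted steps at least four in five lay within the margin, 0.6 kcal/mol. Here: 25.0 kcal/mol with the median correction, 25.2 kcal/mol by the calculation: 0.2 kcal/mol apart, inside the margin.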